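The forecaster could see the two structures, the bonds that change, the level and the medium. It could see no number of the calculation: no energy, no length, no orbital level. The reaction as drawn is `C/[N+:3]([CH2-:8])=[CH:9]/C.CC(C)[C:5]#[CH:7]>>CC(C)[C:5]1=[CH:7][CH2:8][N:3](C)[C@H:9]1C`.

As drawn, from left to right, this step is a 1,3-dipolar cycloaddition of an azomethine ylide to an alkyne.

Partner A is `[CH2-:8]/[N+:3](C)=[CH:9]\C`, which bears N3, C8 and C9, and partner B is `[CH:7]#[C:5]C(C)C`, which bears C5 and C7. In partner A, N3 carries a methyl group and a formal positive charge. C8 is a methylene end with a formal negative charge, and C9 carries a methyl group. In partner B, C5 bears the isopropyl group and C7 is the bare end of the triple bond. Two bonds form, C9-C5 and C8-C7, the C9-N3 double bond drops to a single bond, and a five-membered ring closes that keeps a double bond between C5 and C7.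

The forecaster reasoned that partner A should supply the high-lying filled orbital. It thought that partner B, with only an alkyl group, would be a poor acceptor. The forecaster reasoned that this mismatch would decide the height of the barrier. It argued that ylides of this sort would add readily even to unactivated partners, but that an alkyl alkyne would offer little orbital help. The two forming bonds were expected to differ at the transition state. The forecaster reasoned that C8-C7 should be the shorter bond, since that pairing would be free of branching and would carry most of the ylide's charge. C9-C5 was expected to trail it, since branching on both sides should hold that bond back. The forecaster concluded that the transition state would be early because the reaction should be strongly exothermic.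

As for the calculation itself, energies are given in enthalpy at ωB97M-V/def2-TZVP//B3LYP-D3(BJ)/def2-SVP in the gas phase and a barrier is counted from the complex of the two partners, unless something else is named. The step as a whole comes with a -77.5 kcal/mol reaction energy between the minima at the two ends of the path, in enthalpy at ωB97M-V/def2-TZVP//B3LYP-D3(BJ)/def2-SVP in the gas phase. The saddle point between the two ends has a single imaginary frequency of 317i cm-1.

How high is the climb? The barrier in enthalpy above the complex of the two partners in the gas phase, always with the saddle point and the minima on both sides as optimised at B3LYP-D3(BJ)/def2-SVP, comes to 5.3 kcal/mol at B3LYP-D3(BJ)/def2-SVP, 4.2 kcal/mol at B3LYP-D3(BJ)/6-31G(d), 5.1 kcal/mol at M06-2X/6-31G(d), 8.5 kcal/mol at ωB97X-D/def2-TZVP and 6.8 kcal/mol at ωB97M-V/def2-TZVP. The blind forecast of 14.0 kcal/mol for the barrier in enthalpy above the complex of the two partners at ωB97M-V/def2-TZVP//B3LYP-D3(BJ)/def2-SVP in the gas phase lies 7.2 kcal/mol over the calculated value.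

What does reaching the saddle point ask of each partner? The electronic distortion energy of partner A at B3LYP-D3(BJ)/def2-SVP in the gas phase, 6.6 kcal/mol, and that of partner B, 7.6 kcal/mol, are about the same. Against that stands an electronic interaction energy of -14.5 kcal/mol between the two distorted partners at the transition state at B3LYP-D3(BJ)/def2-SVP in the gas phase. On the orbitals of the free partners, the gap from the HOMO of partner A to the LUMO of partner B at B3LYP-D3(BJ)/def2-SVP, 5.1 eV, is smaller than the gap from the HOMO of partner B to the LUMO of partner A at B3LYP-D3(BJ)/def2-SVP, 7.5 eV.

Now the geometry of the saddle point. The optimised structure has a C9-C5 distance of 2.49 Å at the transition state. The forecast of 2.45 Å for C9-C5 is 0.04 Å shorter than the calculated value and counts as a hit. The other new bond stands at a C8-C7 distance of 2.48 Å. The forecast of 2.22 Å for C8-C7 is 0.26 Å shorter than the calculated value. In the finished ring the same two bonds come to a C9-C5 distance of 1.52 Å at the product end of the path and a C8-C7 distance of 1.50 Å.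

The remaining question is the look of the transition state. The bond orders are of Wiberg's kind, in the IAO basis, at B3LYP-D3(BJ)/def2-SVP. The two new bonds show a bond order of 0.21 for C9-C5 at the transition state and a bond order of 0.23 for C8-C7. The bonds already present in the partners stand at a bond order of 2.62 for C5-C7, a bond order of 1.32 for C9-N3 and a bond order of 1.33 for C8-N3. The path has a single stage, and at the transition state, C8-C7 and C9-C5 are about equally far along. On average the two forming bonds stand at 21% of their change in bond order at the transition state. The blind forecast that the transition state would be early holds: the transition state is early.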